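The structures of `C[CH2:1][OH:5].Fc1ccccc1[N:9]=[CH2:3]>>C[CH:1]=[O:5].Fc1ccccc1[NH:9][CH3:3]` put a methyl group and a further hydrogen beside H1 on C1 of ethanol, and C1 is also bonded to the hydroxyl oxygen O5, which carries H5. The step drawn here, read from left to right, is an uncatalysed transfer of two hydrogens from an alcohol to an imine. In the imine, the terminal methylene carbon C3 carries two hydrogens and is double-bonded to N9, which has no hydrogen of its own. N9 is bonded to a six-membered aromatic ring, and the fluorine stands on the ring carbon next to the one bonded to N9. H1 passes from carbon to carbon: H1-C1 breaks and H1-C3 forms. H5 passes from oxygen to nitrogen: O5-H5 breaks and H5-N9 forms. C1-O5 rises to a double bond, and ethanol becomes acetaldehyde, with C1 as its carbonyl carbon. C3-N9 drops to a single bond, and C3 becomes a methyl carbon on the amine nitrogen N9, which is bonded to C3, the former H5 and the ring. Barriers are told in electronic energy, at B3LYP-D3(BJ)/def2-SVP; a solvent model enters by single points alone, on the geometries optimised in the gas phase; a barrier is counted from the separated molecules. From the gas phase to a conductor-like polarizable continuum model of acetonitrile this step's barrier goes from 15.6 kcal/mol to 17.4 kcal/mol; the shift with the change of medium is +1.8 kcal/mol. Taking the 167 counted steps of the class together, a median shift of +1.3 kcal/mol is found, and a span of +0.6 kcal/mol to +1.9 kcal/mol for eight of ten; this step belongs to those counted and lies within that span. If a further step of this class is in question, the barrier in the conductor-like model of acetonitrile is estimated as the one in the gas phase plus 1.3 kcal/mol; the margin that goes with the estimate is 0.7 kcal/mol (so far does the span reach from its median); the margin tells how well the one medium's barrier can stand in for the other's, nothing on the continuum model's accuracy; the margin of this class is larger than half of its median shift (0.7 kcal/mol against 1.3 kcal/mol): in eight of ten counted steps the barrier shifts the same way, by +0.6 kcal/mol at one end and +1.9 kcal/mol at the other. For the step at hand, 15.6 kcal/mol plus 1.3 kcal/mol gives 16.9 kcal/mol, while the conductor-like model of acetonitrile gives 17.4 kcal/mol, and that leaves 0.5 kcal/mol, inside the margin; the barrier in the gas phase, left as it is, lies 1.8 kcal/mol from the value computed in the conductor-like model of acetonitrile. This step's gas-phase barrier is better taken from ωB97M-V/def2-TZVP, which on the same geometries gives 26.5 kcal/mol.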